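`C[S@@+:4]([CH2:5][CH:9]=[CH2:2])[CH-:6]C#N`

I start with the ring. At the saddle point the reacting atoms S4, C5, C9, C2 and C6 form a ring of five atoms. I trace it on the reactant `C[S@@+:4]([CH2:5][CH:9]=[CH2:2])[CH-:6]C#N`. S4 carries the positive charge, a methyl group, the allyl chain and the carbon C6. C6 carries the negative charge and the cyano group. The allyl chain runs from S4 through C5 and C9 out to the terminal methylene C2.

Now the product, `C[S:4][C@H:6](C#N)[CH2:2][CH:9]=[CH2:5]`. C6 is bonded to C2 there. C2-C6 forms. S4 has let go of the allyl chain. C5-S4 breaks. The double bond has moved along the chain: C2-C9 drops to a single bond, and C9-C5 rises to a double bond. S4 keeps its methyl group and stays on C6. Both formal charges are gone. Four bonds change in this one step. I commit to that.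

Next I need energies, and a convention for them. Here barriers are counted from the reactant at its lowest located minimum; unless something else is named they are given in electronic energy, in the gas phase, at B3LYP-D3(BJ)/def2-SVP. The saddle point and the minima on both sides were optimised at that level, and each other level is a single point on those geometries.

How high is the barrier at the geometry's own level? The calculation gives a barrier of 5.7 kcal/mol in electronic energy above the reactant at its lowest located minimum at B3LYP-D3(BJ)/def2-SVP in the gas phase.

What do the other levels make of the same saddle point? I keep the basis set for now and change the name in front. The calculation gives a barrier of 8.6 kcal/mol in electronic energy above the reactant at its lowest located minimum at PBE0-D3(BJ)/def2-SVP//B3LYP-D3(BJ)/def2-SVP in the gas phase. On to the other basis set. There the calculation gives a barrier of 13.2 kcal/mol in electronic energy above the reactant at its lowest located minimum at M06-2X/def2-TZVP//B3LYP-D3(BJ)/def2-SVP in the gas phase. One level is left, and for it the calculation gives a barrier of 14.4 kcal/mol in electronic energy above the reactant at its lowest located minimum at ωB97X-D/def2-TZVP//B3LYP-D3(BJ)/def2-SVP in the gas phase.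

Where does the step end in energy? The starting level yields a reaction energy in electronic energy between the separate, relaxed molecules of the two sides at B3LYP-D3(BJ)/def2-SVP in the gas phase that comes to -39.1 kcal/mol. Next in my order comes a reaction energy in electronic energy between the separate, relaxed molecules of the two sides at PBE0-D3(BJ)/def2-SVP//B3LYP-D3(BJ)/def2-SVP in the gas phase that comes to -39.2 kcal/mol. Then the calculation gives a reaction energy in electronic energy between the separate, relaxed molecules of the two sides at M06-2X/def2-TZVP//B3LYP-D3(BJ)/def2-SVP in the gas phase that comes to -36.6 kcal/mol. The fourth value is a reaction energy in electronic energy between the separate, relaxed molecules of the two sides at ωB97X-D/def2-TZVP//B3LYP-D3(BJ)/def2-SVP in the gas phase that comes to -36.8 kcal/mol.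

How much does the barrier move from level to level? I go through them in the same order. Set against B3LYP-D3(BJ)/def2-SVP, PBE0-D3(BJ)/def2-SVP//B3LYP-D3(BJ)/def2-SVP raises the barrier, counted from the reactant at its lowest located minimum, by 2.9 kcal/mol, both in electronic energy in the gas phase. Set against B3LYP-D3(BJ)/def2-SVP, M06-2X/def2-TZVP//B3LYP-D3(BJ)/def2-SVP raises the barrier, counted from the reactant at its lowest located minimum, by 7.5 kcal/mol, both in electronic energy in the gas phase. Set against B3LYP-D3(BJ)/def2-SVP, ωB97X-D/def2-TZVP//B3LYP-D3(BJ)/def2-SVP raises the barrier, counted from the reactant at its lowest located minimum, by 8.7 kcal/mol, both in electronic energy in the gas phase.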